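`O=c1o[cH:8][cH:3][cH:6][cH:7]1.CC/[CH:5]=[CH:2]\C`

Look first at what both reactions share. The ring `O=c1[cH:7][cH:6][cH:3][cH:8]o1` is the diene in each, with C7 beside the carbonyl carbon and C8 beside the ring oxygen as its two end carbons. The partner is an alkene that carries a methyl group on C2 in both cases. The two bonds that form are also common to both: C7-C2 and C8-C5. Follow the electrons around the ring and you can read off the rest from the drawing: C2-C5 drops to a single bond, C7-C6 and C3-C8 drop to a single bond, and C6-C3 rises to a double bond. The product holds a new six-membered carbon ring, bridged by the ester group.

The ethyl member runs `O=c1o[cH:8][cH:3][cH:6][cH:7]1.CC/[CH:5]=[CH:2]\C>>CC[C@@H:5]1[C@H:8]2OC(=O)[C@H:7]([CH:6]=[CH:3]2)[C@@H:2]1C`, and the chloro member runs `O=c1o[cH:8][cH:3][cH:6][cH:7]1.C/[CH:2]=[CH:5]\Cl>>C[C@@H:2]1[C@H:7]2C(=O)O[C@H:8]([CH:3]=[CH:6]2)[C@@H:5]1Cl`.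

So what differs? One group, and you find it on C5: ethyl in one member, chloro in the other. C5 is itself a reacting atom, and the group sits directly on a carbon that gains a bond. That leaves you with some open questions. What does the swap do to the barrier? Does it touch C8-C5, the bond at the carbon carrying the group? Does it reach C7-C2, at the far end of the alkene?

Start with the barrier. Here the level is ωB97M-V/def2-TZVP//B3LYP-D3(BJ)/def2-SVP in the gas phase, energies are told in electronic energy and a barrier is measured from the separated molecules, save where something else is named. From the ethyl member to the chloro member the barrier in electronic energy above the separated molecules at ωB97M-V/def2-TZVP//B3LYP-D3(BJ)/def2-SVP in the gas phase goes up by 1.6 kcal/mol, from 20.3 kcal/mol to 21.9 kcal/mol.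

Now go to the transition states and take the two new bonds in turn, C8-C5 with the group on it and C7-C2 beside it. What do you find in the ethyl member? C7-C2 at the transition state of the ethyl member, 2.28 Å, is longer than C8-C5, 2.15 Å. And in the chloro member? C8-C5 at the transition state of the chloro member, 2.12 Å, is shorter than C7-C2, 2.28 Å.

How far have these bonds come? By bond order is meant the Wiberg bond order in the IAO basis, at B3LYP-D3(BJ)/def2-SVP. The two members are about the same in the C7-C2 distance, the C8-C5 distance, the share of its change in bond order that C7-C2 has made and the share of its change in bond order that C8-C5 has made, all at the transition state.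

Where on the path does the saddle point lie? The transition state is early in both members.

And where does the step end? The reaction energy in electronic energy between the separate, relaxed molecules of the two sides at ωB97M-V/def2-TZVP//B3LYP-D3(BJ)/def2-SVP in the gas phase for the ethyl member, -29.4 kcal/mol, and that for the chloro member, -28.8 kcal/mol, are about the same.

One comparison is left for you to weigh, the barriers at the level of the geometries themselves: the barrier in electronic energy above the separated molecules at B3LYP-D3(BJ)/def2-SVP in the gas phase for the ethyl member, 16.3 kcal/mol, is lower than that for the chloro member, 17.7 kcal/mol.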